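The reactant `[H]/N=[C:9]1/[C:7](=O)[NH:1][CH2:8]1` is a four-membered cyclic amide whose ring runs C9, C7, N1, C8 and back to C9. Each of these ring atoms is a reacting atom. C7 bears the carbonyl oxygen. C9, its neighbour, bears an imine nitrogen outside the ring, and that nitrogen carries one hydrogen. N1 bears one hydrogen and C8 bears two. The step as drawn is `[H]/N=[C:9]1/[C:7](=O)[NH:1][CH2:8]1>>[NH:1]=[CH2:8].N=[C:9]=[C:7]=O`. The steps of its class are taken from two public data sets and computed anew: those in which the same pattern of bonds between the same elements forms, breaks and changes in order.

Which ring bonds are lost? Two bonds break, and they lie opposite each other in the ring: C8-C9 breaks and N1-C7 breaks. The ring falls into two pieces of two ring atoms each, C7 with C9 and C8 with N1.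

What becomes of the two remaining ring bonds? C7-C9 rises to a double bond, and C8-N1 rises to a double bond. The step forms no bond between atoms that were apart in the reactant.

What stands at the end of the step? The ring is gone, and two open-chain molecules take its place. One is methanimine, `[CH2:8]=[NH:1]`, in which C8 bears its two hydrogens and N1 its one. The other is `N=[C:9]=[C:7]=O`, a chain of nitrogen, C9, C7 and oxygen with three double bonds in a row, so C9 and C7 bear no hydrogen.

Does any hydrogen change its atom, and does any atom carry a formal charge? Every hydrogen stays on the atom that bears it in the reactant, and all three species as drawn are free of formal charges.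

Barriers from the minimum at the reactant end of the path, in electronic energy, in the gas phase, on geometries optimised at B3LYP-D3(BJ)/def2-SVP. 71.4 kcal/mol at B3LYP/def2-SVP, 70.8 kcal/mol at B3LYP-D3(BJ)/def2-SVP: this step's barrier moves by -0.6 kcal/mol between the two. The class's own record, 85 steps computed alike: a median move of -0.5 kcal/mol, eight of ten from -0.8 kcal/mol to +0.1 kcal/mol: this step lies inside that span. A small median move, -0.5 kcal/mol: what counts on a next step of this class computed alike is the allowance, 0.6 kcal/mol around the barrier at B3LYP/def2-SVP with the median added: it held in eight of ten or more of these steps. For this step too the sum came within the allowance: 70.9 kcal/mol, 0.1 kcal/mol from its barrier at B3LYP-D3(BJ)/def2-SVP; without the median added the miss is 0.6 kcal/mol; this step is itself among the 85 steps counted.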